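`CO/[CH:4]=[CH:5]/[CH:9]=[CH2:1].C[C:3](C1CC1)=[S:2]>>CO[C@H:4]1[CH:5]=[CH:9][CH2:1][S:2][C@@:3]1(C)C1CC1`

`CO/[CH:4]=[CH:5]/[CH:9]=[CH2:1].C[C:3](c1ccco1)=[S:2]>>CO[C@@H:4]1[CH:5]=[CH:9][CH2:1][S:2][C@:3]1(C)c1ccco1`

Each of the two reactions drawn here, read from left to right, is a hetero-Diels-Alder reaction of a diene with a thiocarbonyl compound.

The diene is the same molecule in the cyclopropyl member and the 2-furyl member: a chain of four carbons, C4, C5, C9 and C1, with double bonds between C4 and C5 and between C9 and C1, a methoxy group on C4 and a methylene end at C1. The partner in each case is a thiocarbonyl compound whose carbon C3 is double-bonded to sulfur S2 and also carries a methyl group. Two bonds form in each reaction, C4-C3 and C1-S2, and no connection between atoms is lost. C3-S2, C4-C5 and C9-C1 each drop to a single bond, and C5-C9 rises to a double bond. The one group that is changed is the remaining substituent on C3: a three-membered carbon ring in the cyclopropyl member, and in the 2-furyl member a five-membered ring containing oxygen, joined through the ring carbon next to that oxygen. It stands directly on C3, an atom that gains a bond. Each product is a six-membered ring of S2, C3, C4, C5, C9 and C1, with its double bond between C5 and C9. C4 bears the methoxy group, C3 bears the methyl group and the changed group, and C1 is a methylene bonded to sulfur.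

At 1.0 kcal/mol or less a gap counts as too close to call; the level and the medium stay the same throughout: B3LYP-D3(BJ)/def2-SVP, in the gas phase; both kinds of energy rest on the geometries computed at B3LYP-D3(BJ)/def2-SVP, and the harmonic frequencies are computed there too; both members' barriers are counted from the separated molecules; for the free energies every molecule counts as an ideal gas at 1 atm and 298.15 K; the free energy, unlike the electronic energy, counts that two separate molecules give up free motion to reach one saddle point.

In electronic energy one finds a barrier of 9.9 kcal/mol for the cyclopropyl member and of 5.8 kcal/mol for the 2-furyl member; between the two lies a gap of 4.1 kcal/mol, the 2-furyl member being the lower.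

The barriers in free energy are 25.5 kcal/mol for the cyclopropyl member and 21.3 kcal/mol for the 2-furyl member; between the two lies a gap of 4.2 kcal/mol, the 2-furyl member being the lower.

The cyclopropyl member's barrier moves by +15.6 kcal/mol from electronic energy to free energy, the 2-furyl member's by +15.5 kcal/mol; taken as the 2-furyl member's barrier less the cyclopropyl member's, the gap is -4.1 kcal/mol in electronic energy and -4.2 kcal/mol in free energy, a move of 0.1 kcal/mol.

Across 80 counted pairs of 107 reactions in this class, a single barrier moves by a median of 14.8 kcal/mol, the gap of a pair by a median of 0.2 kcal/mol, signs left aside; eight of ten gaps stay within 0.6 kcal/mol; of the 57 pairs whose gap is called in electronic energy, the order in free energy is the same in 54, the reverse in none and too close to call in 3; this pair is among those counted.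

As for a further pair of this class, the gap in electronic energy stands for the gap in free energy, give or take 0.6 kcal/mol in eight cases of ten; a barrier by itself moves by 14.8 kcal/mol in the median, at least twice as far as a gap (0.2 kcal/mol); these numbers leave aside how near the harmonic treatment comes to the truth.

With 0.1 kcal/mol, the move of this pair's gap lies within the allowance of 0.6 kcal/mol; the pair's order holds: the 2-furyl member has the lower barrier in electronic energy and in free energy.

How often such an estimate holds was counted on some computed cases of the class; for further cases it may hold less often.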